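Notes to self, groups at the reacting atoms first. On the alkene `CC(C)/[CH:1]=[CH:9]/C`, C1 carries an isopropyl group and C9 a methyl group, each carbon also bearing one hydrogen, and the two groups are drawn trans across the double bond. On the diazo compound `[CH2:3]=[N+:6]=[N-:5]`, C3 carries two hydrogens, the middle nitrogen N6 has the formal plus charge and the end nitrogen N5 the formal minus charge. The product side is one molecule, `CC(C)[C@H:1]1[N:5]=[N:6][CH2:3][C@@H:9]1C`. The step drawn here, read from left to right, is a 1,3-dipolar cycloaddition of a diazo compound to an alkene.

Two new bonds: C3-C9 forms and N5-C1 forms. C3-N6 drops to a single bond, and C9-C1 drops to a single bond. The product is a five-membered ring running C1, N5, N6, C3, C9, with a double bond between the two nitrogens and no formal charges. C1 and C9 are both drawn as stereocentres in the product.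

By reaction energy is meant the difference between the separate, relaxed molecules of the two sides; one set of geometries, optimised at B3LYP-D3(BJ)/def2-SVP, serves both levels; electronic energies in the gas phase are used throughout. For this step the calculation gives a reaction energy of -33.8 kcal/mol at B3LYP-D3(BJ)/def2-SVP and of -29.2 kcal/mol at B3LYP-D3(BJ)/def2-TZVP: the reaction energy shifts by +4.6 kcal/mol. Over 719 counted steps of this class, the median shift is +4.7 kcal/mol, with eight of ten between +3.8 kcal/mol and +6.3 kcal/mol; among those counted, this step lies inside that span. With a further step of this class in hand, its reaction energy at B3LYP-D3(BJ)/def2-SVP plus 4.7 kcal/mol stands for the one at B3LYP-D3(BJ)/def2-TZVP, with a margin of 1.6 kcal/mol, that span's farthest reach from its median; such a margin covers the move from one level to the other and says nothing of the error left at the second. This step by the rule: -33.8 kcal/mol plus 4.7 kcal/mol comes to -29.1 kcal/mol; the value computed at B3LYP-D3(BJ)/def2-TZVP is -29.2 kcal/mol; the two values lie 0.1 kcal/mol apart, inside the margin. On the same geometries the more reliable ωB97M-V/def2-TZVP gives this step a reaction energy of -39.1 kcal/mol.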